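The tert-butyl member as drawn: `CC(C)(C)[C:1]([O:2][CH2:4][CH:5]=[CH2:6])=[S:3]>>CC(C)(C)[C:1](=[O:2])[S:3][CH2:6][CH:5]=[CH2:4]`. The 2-furyl member as drawn: `c1coc([C:1]([O:2][CH2:4][CH:5]=[CH2:6])=[S:3])c1>>c1coc([C:1](=[O:2])[S:3][CH2:6][CH:5]=[CH2:4])c1`. The two reactions shown share their class: either one, taken from left to right as drawn, is a [3,3] rearrangement of an O-allylic thiono compound to the S-allylic thiolo compound, drawn as one step.

One change separates the two structures: the group on C1, which is tert-butyl in the tert-butyl member and 2-furyl in the 2-furyl member. On the left-hand side of each reaction stands the thiono compound, with an allyl chain bound to O2 through C4 and with C6 as the far end of that chain. On the right-hand side stands the thiolo compound, with the same three carbons bound to S3 through C6. The bond changes are identical for both members, so one account will do. The right-hand side has the new S3-C6 bond, and the O2-C4 bond is gone. C1-O2 rises to a double bond, and S3-C1 drops to a single bond. In the chain, C4-C5 rises to a double bond, and C5-C6 drops to a single bond. The changed group sits directly on C1 on both sides, so it stands on an atom whose bonds change. The tert-butyl group is attached through its central carbon, which carries three methyl groups. The 2-furyl group is attached through the carbon next to the oxygen of its five-membered ring.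

Two reaction energies within 1.0 kcal/mol of each other are too close to call; otherwise the more negative one is named as the lower; for both members the reaction energy is taken between the reactant and the product, each at its lowest located minimum, right-hand side less left-hand side; the four reaction energies are electronic energies, computed for the gas phase; the structures of reactants and products were optimised once, at B3LYP-D3(BJ)/def2-SVP, and both levels use them. At B3LYP/def2-SVP the reaction energy of the tert-butyl member is -11.6 kcal/mol and that of the 2-furyl member -9.3 kcal/mol, so that the tert-butyl member lies 2.3 kcal/mol lower. At B3LYP-D3(BJ)/def2-SVP the tert-butyl member shows a reaction energy of -12.3 kcal/mol, the 2-furyl member one of -10.2 kcal/mol; the difference comes to 2.1 kcal/mol, and the lower value belongs to the tert-butyl member. Subtracting the tert-butyl member's reaction energy from the 2-furyl member's gives the energy of a formal exchange: the 2-furyl member's reaction forwards, the tert-butyl member's backwards. On going from B3LYP/def2-SVP to B3LYP-D3(BJ)/def2-SVP the reaction energy of the tert-butyl member shifts by -0.7 kcal/mol, the one of the 2-furyl member by -0.9 kcal/mol; the difference was +2.3 kcal/mol and becomes +2.1 kcal/mol: a change of 0.2 kcal/mol. For this class the count runs over 155 pairs, which draw on 135 reactions: the median sizes are 1.0 kcal/mol for the shift of a reaction energy and 1.2 kcal/mol for the change of a difference; in eight pairs out of ten the change stays at 1.9 kcal/mol or less; a lower member is named at B3LYP/def2-SVP in 84 pairs; at B3LYP-D3(BJ)/def2-SVP that member stays lower in 48, gives way in 3, and the call is too close in 33; the pairs counted for the class include this pair. For a pair of the class that was not counted, take the difference as it stands at B3LYP/def2-SVP and use that value at B3LYP-D3(BJ)/def2-SVP: eight pairs out of ten stay within 1.9 kcal/mol; the lower member stays the lower in 48 of 84 pairs that can be ranked; for a single reaction energy the median shift, 1.0 kcal/mol, is not above the 1.2 kcal/mol by which a difference changes; whether either level is right in itself, these counts do not say. This pair's own difference changes by 0.2 kcal/mol between the two settings, within the rule's 1.9 kcal/mol; at B3LYP/def2-SVP as at B3LYP-D3(BJ)/def2-SVP, the lower reaction energy belongs to the tert-butyl member.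

How often such an estimate holds was counted on some computed cases of the class; for further cases it may hold less often.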